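In `C=[CH:10][C:11](O)=[N+:7]=[C-:13]C>>C=[C:10]=[C:11](O)/[N:7]=[CH:13]/C` four atoms carry labels. C10 is the inner carbon of a vinyl group: it is doubly bonded to a terminal methylene end, it holds the hydrogen H10, and a single bond ties it to C11. C11 bears a hydroxyl group and is doubly bonded to N7. N7 is drawn with a positive formal charge and two double bonds, one to C11 and one to C13. C13 is drawn with a negative formal charge and bears a methyl group; it holds no hydrogen at the start.

In `C=[C:9]=[C:8](C)/[C:1](C)=[N:12]/N>>C=[C:9]1[N:12](N)[C:1](C)=[C:8]1C` four atoms carry labels, and none of them is a hydrogen. C9 is the middle carbon of an allene: one double bond runs to a terminal methylene end, the other to C8. C8 bears a methyl group and is singly bonded to C1. C1 bears a methyl group too and is doubly bonded to N12. N12 bears an amino group; C1, N12 and the amino group make up a hydrazone unit.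

Now the changes in the hydrogen shift. C10-H10 breaks and C13-H10 forms: the hydrogen leaves the vinyl carbon and arrives at the carbon that was drawn with the negative charge. C11-C10 rises to a double bond. C11-N7 drops to a single bond. The double bond between the nitrogen and the methyl-bearing carbon is drawn double on both sides of the arrow.

What stands at the end is `C=[C:10]=[C:11](O)/[N:7]=[CH:13]/C`. C10 now has two double bonds, one to the methylene end and one to C11, and is the middle carbon of an allene that was absent in the reactant. C13 holds the former H10 beside its methyl group and is the carbon of an imine. Both formal charges are gone, and the hydroxyl group stays on C11.

In the second reaction one bond forms and none breaks. N12-C9 forms. C8-C9 drops to a single bond, C1-C8 rises to a double bond, and C1-N12 drops to a single bond.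

The product is `C=[C:9]1[N:12](N)[C:1](C)=[C:8]1C`. It holds a ring of four atoms, three carbons and one nitrogen, where the reactant was an open chain. C9 keeps its double bond to the methylene end, which is now exocyclic. The allene is gone, the hydrazone double bond is gone, and the amino group remains on N12. The two methyl groups sit on C1 and C8, the two ends of the ring's double bond.

Read side by side, the drawings share several features. Each reactant is an open chain of carbon and nitrogen with a run of double bonds, each has a terminal methylene end, and each reaction shifts double bonds along the chain. An allene appears in both, at opposite ends of the arrow: the first reaction makes one, the second reaction consumes one.

They also differ in several ways. The first reactant is drawn with separated formal charges and the second with none. The first reactant carries a hydroxyl group and one methyl group, the second an amino group and two methyl groups. Counted off the drawings, the first reactant has seven bonds to hydrogen and the second ten. The first reaction keeps its chain open; the second closes a ring. The atom that moves in the first reaction is a hydrogen; in the second reaction the new bond joins a nitrogen to a carbon. On the count of molecules and on the hydrogen, one or more of the bonds that form or break in the first reaction end at a hydrogen atom, in the second reaction none does; both start from one molecule and end as one.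

The level is ωB97M-V/def2-TZVP on geometries from B3LYP-D3(BJ)/def2-SVP in the gas phase throughout; each barrier is counted from the minimum at the reactant end of the path. Temperature 298.15 K; zero-point and thermal terms from a frequency calculation at B3LYP-D3(BJ)/def2-SVP.

For the first reaction, in kcal/mol: 29.0 in electronic energy, 26.4 with zero-point energy, 25.8 as an enthalpy, 27.3 as a free energy (harmonic, 1 atm), 27.0 as a free energy (low modes after Grimme, 1 M). The barrier of the second reaction, kind by kind, in kcal/mol: 31.3 (electronic energy), 30.0 (with zero-point energy), 29.8 (enthalpy), 30.7 (free energy, harmonic, 1 atm), 30.4 (free energy, low modes after Grimme, 1 M).

A move of the standard state from 1 atm to 1 M changes neither free-energy barrier: one species goes in and one saddle point comes out in each reaction. The low modes' treatment after Grimme moves the first reaction's barrier by -0.3 and the second's by -0.3 kcal/mol in the last step, apart from the standard state.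

With the hydrogen shift set beside the ring closure, the second reaction's barrier is the higher in both: by 2.3 kcal/mol in electronic energy and by 3.4 kcal/mol in free energy (low modes after Grimme, 1 M), a gap wider by 1.1 kcal/mol.

For the moving hydrogen and for the closing ring, adding zero-point energy moves the first reaction's barrier by -2.6 and the second reaction's by -1.3 kcal/mol: the first reaction's step is the lower by 1.3 kcal/mol. C10-H10 is the one bond to hydrogen that breaks, and above 2,500 cm-1 the first reaction has seven modes in the reactant and six at the saddle point, the second ten and ten; in both the first count equals the number of bonds to hydrogen atoms. Split in two parts for each reaction, the modes above 2,500 cm-1 move the first reaction's barrier by -4.6 and the second's by 0.0 kcal/mol: the first reaction's part is the lower by 4.6 kcal/mol; all other modes together move the first's by +2.0 and the second's by -1.3 kcal/mol. The hydrogen shift stands beside a ring closure here, and as in 79 of 100 pairs of this kind, the reaction with a hydrogen among the atoms whose bonds form or break has the lower zero-point step. In the first reaction the bond to hydrogen that is being broken has lost its stiff stretch at the saddle point: that motion has become the way over the barrier; half a quantum of a stretch near 3,000 cm-1, some 4 kcal/mol, is no longer there to be paid.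

H10 goes from one carbon, C10, to another, C13, inside a single molecule, and -2.6 kcal/mol is the first reaction's zero-point step; the 830 reactions from one molecule, where a hydrogen goes from carbon to carbon, have a median of -3.7, with the first tenth at -5.2 and the last at -2.7 kcal/mol: it lies above the last. The second reaction's changing bonds run round C9, N12, C1 and C8, and -1.3 kcal/mol is the second reaction's zero-point step; the 2,894 reactions from one molecule with no hydrogen among the atoms whose bonds form or break, whose changing bonds close a ring of four, have a median of -1.9, with the first tenth at -3.3 and the last at -0.8 kcal/mol: it lies between the two tenths.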